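Student: What happens in this step, `N(C(C)(C)C)c1cc(C(=O)N(C[CH:6]=[CH2:3])c2c(cc(c[c:8]2)O)C)ncn1>>[c:8]12[CH2:3][CH:6]CN(c2c(C)cc(c1)O)C(c1cc(NC(C)(C)C)ncn1)=O`, and how high is its barrier?

Tutor: Begin with the bonds. One bond has to be made: C3-C8 forms, joining C3, the terminal methylene carbon of the allyl group, to C8, the ring carbon that carries the unpaired electron. No bond has to break as drawn. C3-C6, the double bond of the allyl group, becomes a single bond, and in the product the unpaired electron sits on C6. In kind, the step is a closure of a six-membered ring by an aryl radical on an allyl group.

Now look at what stands around the reacting atoms. The ring carbon next to C8 bears the nitrogen. That nitrogen carries the methylene group attached to C6, and it also carries an amide carbonyl group linked to a pyrimidine ring with a tert-butylamino group. A methyl group and a hydroxyl group sit elsewhere on the ring that holds C8.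

So two questions are open. How far apart are C3 and C8 at the saddle point, and how long is C3-C6 there? The reactant has C3-C6 of length 1.32 Å at the path's reactant end. The computed saddle point has C3-C8 of length 2.33 Å in the transition state, with C3-C6 at 1.35 Å at the saddle point. The product has a C3-C8 length of 1.51 Å in the path's last minimum, with C3-C6 of length 1.49 Å in the path's last minimum.

Now the energies: barriers count from the minimum at the start of the path, as gas-phase free energy (Grimme's treatment of low modes, 298 K, 1 atm). OrbMol v2 (a neural network potential) supplied the energies and geometries. How high is the climb? This step has a barrier of 5.6 kcal/mol. And where does it finish? The computation returns a -37.7 kcal/mol reaction energy, between the minima at either end. The path was traced from a single starting conformer. The potential aims to copy ωB97M-V with def2-TZVPD.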